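Which bonds change when this ring comes apart, and how high is the barrier for that step?

Start with the groups around the ring, the reactant on the left of this reaction: `O=[C:9]1[CH2:8][C:7](c2ccccc2Cl)=[CH:6][CH2:1][O:3]1>>O=[C:9]=[O:3].Clc1ccccc1[C:7](=[CH2:8])[CH:6]=[CH2:1]`. Walk round it atom by atom. C9 carries a carbonyl oxygen and is bonded to the ring oxygen O3, so the ester group lies inside the ring. On its other side O3 is bonded to C1, a methylene carbon. C1 is bonded to C6, which bears one hydrogen and a double bond to C7. C7 carries a phenyl ring with chlorine on the carbon next to the point of attachment. C8, the second methylene carbon, links C7 back to C9. That makes six ring atoms: C1, O3, C9, C8, C7 and C6.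

Now look at the right-hand side. There stand carbon dioxide, `O=[C:9]=[O:3]`, and the diene `[CH2:1]=[CH:6][C:7](=[CH2:8])c1ccccc1Cl`. Carbon dioxide holds C9, O3 and the carbonyl oxygen. The diene holds the four carbons C8, C7, C6 and C1 in an open chain, with the chlorophenyl group on C7. So the ring is cut in two places. C8-C9 breaks, and C1-O3 breaks. These are the two bonds that break, and no bond forms between atoms that were apart. The rest is a matter of bond order. O3-C9 rises to a double bond, beside the double bond from C9 to the carbonyl oxygen. C8-C7 rises to a double bond, and C6-C1 rises to a double bond. C7-C6 drops to a single bond. C8 and C1 become the two methylene ends of the diene. No hydrogen moves: C1 and C8 keep two each, and C6 keeps its one. The phenyl ring and its chlorine take part in none of these changes, and every bond that changes lies on the ring as drawn. The barrier you ask about belongs to this one step, from the ring to the two products.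

Energies are electronic, at B3LYP-D3(BJ)/def2-SVP; the barrier is counted from the minimum at the reactant end of the path; each number in a solvent rests on single points at the gas-phase geometries and is set against the gas phase; 0.5 kcal/mol or less counts as about the same. The calculation finds a barrier of 36.1 kcal/mol in the gas phase. In the conductor-like model acetonitrile lowers the barrier by 2.0 kcal/mol and toluene lowers it by 1.0 kcal/mol. In SMD acetonitrile lowers the barrier by 1.2 kcal/mol and toluene lowers it by 0.3 kcal/mol: the second counts as about the same as in the gas phase. For acetonitrile SMD leaves the barrier 0.8 kcal/mol above the conductor-like model's, the larger of the two gaps between the models. By charge is meant the IAO charge. The labelled atoms are C1, O3, C6, C7, C8 and C9, the ring atoms of the reactant as drawn, and at them C8-C9 and C1-O3 break, C8-C7, C6-C1 and O3-C9 each rise to a double bond, and C7-C6 drops to a single bond. Signs aside, the labelled atoms bear 0.29 e more charge at the transition state than at the reactant end of the path. In every 100 of the 2,962 steps computed alike whose labelled atoms bear over 0.10 e more charge, signs aside, at the transition state, acetonitrile in the conductor-like model lowers the barrier in 71, raises it in 9 and leaves it about the same in 20: this step belongs to the 71 with the lower barrier; in SMD acetonitrile lowers this step's barrier.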